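`c1cc(-c2ccoc2)[n:7][c:9]([N:2]=[N+:8]=[N-:6])c1>>c1cc(-c2ccoc2)[n:7]2[n:6][n:8][n:2][c:9]2c1`

`Clc1ccc(-c2ccc[c:9]([N:2]=[N+:8]=[N-:6])[n:7]2)cc1>>Clc1ccc(-c2ccc[c:9]3[n:2][n:8][n:6][n:7]23)cc1`

The two reactions drawn here belong to one class: read from left to right, each is an azide-tetrazole ring closure.

The one change between the two structures is the group on the pyridine ring: the 3-furyl member carries a furan ring joined through the carbon at its three-position, and the 4-chlorophenyl member carries a benzene ring with a chlorine on the carbon opposite the point of attachment. Everything else is drawn alike in both. Each starting molecule is a pyridine with two substituents, an azide chain and that group. The pyridine nitrogen is N7. Its neighbour C9 holds the azide, a chain of three nitrogens: N2 on C9, then the central N8 with its formal positive charge, then the terminal N6 with its formal negative charge. The changed group stands on the other ring carbon bonded to N7, on the opposite side of N7 from C9. The reaction takes place within one molecule: in both members, the chain end N6 bonds to the ring nitrogen, and N7-N6 forms. No bond breaks in the drawing. C9-N2 gains double-bond character. N7 gains a bond, and the changed group sits on a carbon next to that atom; no bond of the group itself forms or breaks. The products are fused systems in which a five-membered tetrazole ring, of four nitrogens and one carbon, shares an edge with the six-membered ring of the former pyridine. The formal charges on N8 and N6 are gone in the products.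

No lower barrier is named where the two lie within 1.0 kcal/mol; the numbers compared are electronic energies at B3LYP-D3(BJ)/def2-SVP; a barrier means, for both members, the height above the reactant at its lowest located minimum; one set of geometries, from the gas phase, serves both media.

In the gas phase one finds a barrier of 19.6 kcal/mol for the 3-furyl member and of 20.8 kcal/mol for the 4-chlorophenyl member; between the two lies a gap of 1.2 kcal/mol, the 3-furyl member being the lower.

The barriers in a conductor-like polarizable continuum model of acetonitrile are 18.7 kcal/mol for the 3-furyl member and 19.5 kcal/mol for the 4-chlorophenyl member; the gap, 0.8 kcal/mol, is too close to call.

Set against the gas phase, the conductor-like model of acetonitrile moves the 3-furyl member's barrier by -0.9 kcal/mol and the 4-chlorophenyl member's by -1.3 kcal/mol: the gap (the 4-chlorophenyl member's barrier less the 3-furyl member's) goes from +1.2 kcal/mol to +0.8 kcal/mol and so moves by 0.4 kcal/mol.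

With 424 pairs of 368 reactions of this class counted, by size, the median move is 1.0 kcal/mol for a barrier and 0.3 kcal/mol for a gap, and eight gaps of ten move by 0.5 kcal/mol or less; among the 82 pairs with a called gap in the gas phase the order is the same in the conductor-like model of acetonitrile for 59, the other way round for none and too close to call for 23; this pair is one of those counted.

Where a further pair of the class comes in, take the gap in the gas phase as the estimate of the gap in the conductor-like model of acetonitrile, usually to within 0.5 kcal/mol; the barriers themselves move at least twice as far: 1.0 kcal/mol in the median against 0.3 kcal/mol; these numbers leave aside how near the continuum model comes to the truth.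

Worked on this pair: a move of 0.4 kcal/mol, within the 0.5 kcal/mol that eight of ten keep; the pair's order, called in the gas phase, comes too close to call in the conductor-like model of acetonitrile.

How often such an estimate holds was counted on some computed cases of the class; for further cases it may hold less often.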